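Student: Can you walk me through this step, from the two molecules on the left to the ring on the right?

Tutor: Gladly. Take the drawing as it stands: `[CH:2]#[N+:1][NH-:8].C1COC([C:6]#[CH:9])O1>>C1COC([c:6]2[nH:8][n:1][cH:2][cH:9]2)O1`. As drawn, from left to right, this step is a 1,3-dipolar cycloaddition of a nitrile imine to an alkyne.

Now read the left side atom by atom. In `[CH:2]#[N+:1][NH-:8]`, C2 carries one hydrogen and a triple bond to N1. N1 has a positive formal charge and a single bond to N8. N8 carries one hydrogen and a negative formal charge. So the three heavy atoms of this partner form a chain, C2, N1, N8, with a charge on each of the two nitrogens.

In `C1COC([C:6]#[CH:9])O1`, C6 and C9 are joined by a triple bond. C9 carries a hydrogen and nothing else. C6 carries the ring carbon that stands between two oxygen atoms. That ring has five atoms, two oxygens and three carbons, and it comes through to the right side as drawn.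

Now the right side, `C1COC([c:6]2[nH:8][n:1][cH:2][cH:9]2)O1`. Two bonds form: C2-C9 and N8-C6. They join the ends of the two partners, and a new ring closes through N1, N8, C6, C9 and C2. In that new ring N8 keeps its hydrogen, and C6 keeps the ring with the two oxygens. The formal charges on N1 and N8 have gone from the drawing.

Those are the atoms to watch along the path. Two conventions come in here. Unless something else is named, barriers are counted from the complex of the two partners and given in electronic energy, in the gas phase, at B3LYP-D3(BJ)/def2-SVP. By bond order is meant the Wiberg bond order in the IAO basis.

Where does the transition state lie? The transition state comes at 23% of the stretch of the path in which the bonds change. Now take C2-C9 and N8-C6 at that point: 23% into the stretch of the path in which the bonds change, the electronic energy at B3LYP-D3(BJ)/def2-SVP in the gas phase stands at 11.5 kcal/mol above the complex of the two partners; C2-C9 is 2.37 Å long (bond order 0.24), N8-C6 is 2.35 Å long (0.20).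

How high is the barrier there? The calculation gives a barrier of 11.5 kcal/mol at B3LYP-D3(BJ)/def2-SVP in the gas phase, in electronic energy, above the complex of the two partners. Beside it stands a barrier of 11.8 kcal/mol at ωB97M-V/def2-TZVP//B3LYP-D3(BJ)/def2-SVP in the gas phase, in electronic energy, above the complex of the two partners.

How far have the two forming bonds come at the transition state, judged by bond order? The two forming bonds have made 17% of their change in bond order at the transition state, on average: by that measure (under 40% early, over 60% late) it is early; where it lies on the way, in per cent of the stretch, is another measure. Along the path the bonds change in one stage.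

Go on along the path, and keep C2-C9 and N8-C6 in view: 98% into the stretch of the path in which the bonds change, the electronic energy at B3LYP-D3(BJ)/def2-SVP in the gas phase stands at 89.5 kcal/mol below the complex of the two partners; C2-C9 is 1.46 Å long (bond order 1.26), N8-C6 is 1.43 Å long (1.18). From the point at 98% of that stretch the energy has 16.5 kcal/mol yet to fall to the minimum at the product end of the path. The step comes with a reaction energy of -106.0 kcal/mol at B3LYP-D3(BJ)/def2-SVP in the gas phase, in electronic energy, between the minima at the two ends of the path.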